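Look at the reaction as drawn, class: `CC(C)=C1NC(=O)/C(=C(/N)CCC[C@@H](C)[OH:6])C1=O.Cn1cc[n+:5]([C:7](C)=O)c1.CC(C)C(=O)[O-:9]>>CC(C)=C1NC(=O)/C(=C(/N)CCC[C@@H](C)[O:6][C:7](C)=O)C1=O.CC(C)C(=O)[OH:9].Cn1cc[n:5]c1`. On the left you have three species. The substrate ends its side chain in a secondary alcohol, with H6 on O6. The acetyl methylimidazolium carries its acetyl group on ring nitrogen N5, through C7, and bears a formal positive charge. The isobutyrate bears a formal negative charge on O9. On the right, O6 is bonded to C7, the former H6 is bonded to O9, and the ring with N5 is neutral. Which bonds must change? O6-C7 forms, H6-O9 forms, C7-N5 breaks and O6-H6 breaks.

The change drawn is an acyl transfer from an acyl imidazolium ion to an alcohol, with a carboxylate taking the proton.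

What can you reason from the structures alone? The forecaster was given the structures, the bonds that change, the method and the questions, but no number. The forecaster pictured a tight ion pair in the gas phase, with the carboxylate close to the hydroxyl group and the cationic ring. The forecaster argued that this stabilisation would be partly paid back at the saddle point. It reasoned that the acetyl carbon should be very electrophilic and the leaving group excellent. It judged that the overall change should be strongly downhill because the charges would be neutralised. The forecaster inferred its barrier from that balance. The forecaster reasoned that the carboxylate would be a strong base in the gas phase. It expected H6 to be largely transferred to O9 in the transition structure as O6 gained its bond to C7. It expected O6-C7 to be long there, because attack on so reactive an acyl centre should be fairly early.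

So how large is the barrier?

The energies and coordinates were produced by a neural network potential named OrbMol v2. The potential imitates ωB97M-V with def2-TZVPD. The electronic energies were corrected by a small network trained on related steps at the potential's target DFT level.

The measure is gas-phase electronic energy, from the minimum on the reactant side; in that minimum the molecules lie together as a single complex.

The calculation gives a barrier that comes to 15.0 kcal/mol. The blind forecast of 12.0 kcal/mol for the barrier lay 3.0 kcal/mol too low. For the whole step you have a reaction energy that comes to -10.0 kcal/mol from one end of the path to the other, with the products still together as one complex. The barrier counts from one conformer and arrangement of the partners, and a lower one may exist.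

Now turn to the saddle point itself. Wiberg bond orders come from GFN2-xTB.

Take the bond to the leaving nitrogen: you read C7-N5 at 1.44 Å at the path's reactant end and C7-N5 at 1.53 Å at the saddle. Beside these lengths stands a C7-N5 bond order of 0.80.

What about the alcohol's own bond to hydrogen? Here you read O6-H6 at 0.98 Å at the path's start and O6-H6 at 1.23 Å in the transition structure. Beside these lengths stands an O6-H6 bond order of 0.36.

Next, the bond between the alcohol oxygen and the acetyl carbon. The saddle point carries an O6-C7 bond order of 0.40. For the lengths you read O6-C7 at 1.36 Å at the product end and O6-C7 at 1.86 Å at the transition state. The forecast of 1.75 Å for O6-C7 ended up 0.11 Å too short.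

And the bond from the carboxylate oxygen to hydrogen? The saddle point carries an H6-O9 bond order of 0.47. For the lengths you read H6-O9 at 0.98 Å at the path's product end and H6-O9 at 1.18 Å in the transition structure. The guess of 1.15 Å for H6-O9 lay 0.03 Å too short. The electronic energies hold no zero-point energy, and a hydrogen moves in this step. The path ends with the imidazole off the carbon, and a shallow adduct in between cannot be ruled out at the reference level.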